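`C/[CH:2]=[N+:3]1/CCC(=O)[N-:5]1.C[N:7]=[CH2:8]`

The question: for one saddle point of the step below, what barrier and what reaction energy does each level of theory give, and how far does each barrier stand from the value at the level of the geometry?

In the dipole, C2 carries a methyl group and one hydrogen and is double-bonded to N3, the atom with the formal positive charge. N5, with the formal negative charge, sits next to N3 in a five-membered ring and is attached to the carbonyl carbon of that ring. In the partner imine, N7 carries a methyl group and C8 is a methylene end. The step as drawn is `C/[CH:2]=[N+:3]1/CCC(=O)[N-:5]1.C[N:7]=[CH2:8]>>C[C@@H:2]1[N:3]2CCC(=O)[N:5]2[CH2:8][N:7]1C`. The step drawn here, read from left to right, is a 1,3-dipolar cycloaddition of an azomethine imine to an imine.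

Two bonds must form: C2-N7 forms between the methyl-bearing carbon of the dipole and the imine nitrogen, and N5-C8 forms between the negatively charged nitrogen and the methylene end. C2-N3 drops to a single bond, and N7-C8 drops to a single bond. The product has a second five-membered ring, made of C2, N3, N5, C8 and N7, which shares N3 and N5 with the first.

The saddle point and the minima on both sides were optimised at B3LYP-D3(BJ)/def2-SVP, and the shape of the saddle point is endo. Every other level here is a single point on those geometries. What barrier does each level give? What reaction energy? How far does each barrier lie from the value at the geometry's own level?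

To start with the energies, the level is B3LYP-D3(BJ)/def2-SVP in the gas phase, the energies are given in electronic energy and a barrier is counted from the separated molecules, unless something else is named. For the geometry's own level the calculation gives a 5.4 kcal/mol barrier at B3LYP-D3(BJ)/def2-SVP in the gas phase, in electronic energy, above the separated molecules. The first single point returns a 10.1 kcal/mol barrier at B3LYP-D3(BJ)/def2-TZVP//B3LYP-D3(BJ)/def2-SVP in the gas phase, in electronic energy, above the separated molecules. Another functional with another basis set returns a 6.7 kcal/mol barrier at M06-2X/6-31G(d)//B3LYP-D3(BJ)/def2-SVP in the gas phase, in electronic energy, above the separated molecules. That same functional with the basis set of the first single point brings a 10.2 kcal/mol barrier at M06-2X/def2-TZVP//B3LYP-D3(BJ)/def2-SVP in the gas phase, in electronic energy, above the separated molecules. The remaining level keeps the basis set of the geometry's own level and brings a 6.3 kcal/mol barrier at ωB97X-D/def2-SVP//B3LYP-D3(BJ)/def2-SVP in the gas phase, in electronic energy, above the separated molecules.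

Now the reaction energies, in the same order of levels. The geometry's own level assigns the step a -30.6 kcal/mol reaction energy at B3LYP-D3(BJ)/def2-SVP in the gas phase, in electronic energy, between the separate, relaxed molecules of the two sides. The first single point assigns it a -22.0 kcal/mol reaction energy at B3LYP-D3(BJ)/def2-TZVP//B3LYP-D3(BJ)/def2-SVP in the gas phase, in electronic energy, between the separate, relaxed molecules of the two sides. The next two single points give a -35.2 kcal/mol reaction energy at M06-2X/6-31G(d)//B3LYP-D3(BJ)/def2-SVP in the gas phase, in electronic energy, between the separate, relaxed molecules of the two sides and a -30.3 kcal/mol reaction energy at M06-2X/def2-TZVP//B3LYP-D3(BJ)/def2-SVP in the gas phase, in electronic energy, between the separate, relaxed molecules of the two sides. The remaining level gives a -39.2 kcal/mol reaction energy at ωB97X-D/def2-SVP//B3LYP-D3(BJ)/def2-SVP in the gas phase, in electronic energy, between the separate, relaxed molecules of the two sides.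

Then the shifts of the barrier, level by level. First, with B3LYP-D3(BJ)/def2-SVP as the reference, B3LYP-D3(BJ)/def2-TZVP//B3LYP-D3(BJ)/def2-SVP gives a barrier, counted from the separated molecules, that is 4.7 kcal/mol higher, in electronic energy in the gas phase. Next, with B3LYP-D3(BJ)/def2-SVP as the reference, M06-2X/6-31G(d)//B3LYP-D3(BJ)/def2-SVP gives a barrier, counted from the separated molecules, that is 1.3 kcal/mol higher, in electronic energy in the gas phase. Then, with B3LYP-D3(BJ)/def2-SVP as the reference, M06-2X/def2-TZVP//B3LYP-D3(BJ)/def2-SVP gives a barrier, counted from the separated molecules, that is 4.8 kcal/mol higher, in electronic energy in the gas phase. Finally, with B3LYP-D3(BJ)/def2-SVP as the reference, ωB97X-D/def2-SVP//B3LYP-D3(BJ)/def2-SVP moves the barrier, counted from the separated molecules, by no more than 0.9 kcal/mol, in electronic energy in the gas phase: the two values count as about the same.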